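`CN(C)C(=O)[CH:7]=[N+:4]=[N-:3].C[C:8]#[C:9]c1ccco1`

Look first at what sits on the atoms that will react. C7, the carbon end of the diazo unit, carries a hydrogen and the dimethylamide group. Beside it stands N4, and N3 is the terminal nitrogen. On the alkyne, C8 carries a methyl group and C9 carries the furan ring. Here is the reaction as drawn: `CN(C)C(=O)[CH:7]=[N+:4]=[N-:3].C[C:8]#[C:9]c1ccco1>>CN(C)C(=O)[C@@H:7]1[N:4]=[N:3][C:9](c2ccco2)=[C:8]1C`. The step drawn here, read from left to right, is a 1,3-dipolar cycloaddition of a diazo compound to an alkyne.

What has to change? Two bonds form, C7-C8 and N3-C9, while C7-N4 drops to a single bond and C8-C9 drops from a triple to a double bond. The product has a ring of five atoms: C7, N4, N3, C9 and C8.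

What would you expect from these structures alone? The forecaster reasoned that the alkyne would have to bend and that the dipole would have to bend at N4. It expected the internal alkyne with its furyl group to add a further cost. It thought the furan ring should help the transition state through conjugation. For the overall energy, the forecaster reasoned that two new sigma bonds in place of two pi bonds should be worth a good deal. It expected a clearly downhill step. It judged that the saturated carbon at C7 would keep the drive under that of a route with no such carbon in the ring.

Now let us see how high the saddle point stands. What follows is electronic energy at ωB97M-V/def2-TZVP on geometries from B3LYP-D3(BJ)/def2-SVP in the gas phase, with each barrier counted from the separated molecules, wherever nothing else is named. On that footing you get a 21.3 kcal/mol barrier in electronic energy above the separated molecules at ωB97M-V/def2-TZVP//B3LYP-D3(BJ)/def2-SVP in the gas phase. The blind forecast of 19.0 kcal/mol for the barrier in electronic energy above the separated molecules at ωB97M-V/def2-TZVP//B3LYP-D3(BJ)/def2-SVP in the gas phase turned out 2.3 kcal/mol too low.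

So is that the barrier? It is one of several. Add the zero-point energy and you have a 22.4 kcal/mol barrier in electronic energy with zero-point energy above the separated molecules at ωB97M-V/def2-TZVP//B3LYP-D3(BJ)/def2-SVP in the gas phase. Go on to enthalpy and you find a 21.9 kcal/mol barrier in enthalpy above the separated molecules at ωB97M-V/def2-TZVP//B3LYP-D3(BJ)/def2-SVP in the gas phase. And free energy? The calculation yields a 35.5 kcal/mol barrier in free energy (harmonic, 1 atm) above the separated molecules at ωB97M-V/def2-TZVP//B3LYP-D3(BJ)/def2-SVP in the gas phase.

What about the soft vibrations? The treatment of low modes after Grimme places each vibration's entropy between that of a harmonic oscillator and that of a free rotor, closer to the rotor the softer the vibration, while zero-point energy and enthalpy stay harmonic. With that treatment you arrive at a 36.6 kcal/mol barrier in free energy (low modes after Grimme, 1 atm) above the separated molecules at ωB97M-V/def2-TZVP//B3LYP-D3(BJ)/def2-SVP in the gas phase. Change the standard state as well and you see a 34.7 kcal/mol barrier in free energy (low modes after Grimme, 1 M) above the separated molecules at ωB97M-V/def2-TZVP//B3LYP-D3(BJ)/def2-SVP in the gas phase. The harmonic treatment in that standard state stands at a 33.6 kcal/mol barrier in free energy (harmonic, 1 M) above the separated molecules at ωB97M-V/def2-TZVP//B3LYP-D3(BJ)/def2-SVP in the gas phase.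

Where does the step lead? The path ends with a -44.3 kcal/mol reaction energy in electronic energy between the minima at the two ends of the path at ωB97M-V/def2-TZVP//B3LYP-D3(BJ)/def2-SVP in the gas phase. The geometry method shows a -38.2 kcal/mol reaction energy in electronic energy between the minima at the two ends of the path at B3LYP-D3(BJ)/def2-SVP in the gas phase. The separated species give a -51.7 kcal/mol reaction energy in electronic energy between the separate, relaxed molecules of the two sides at ωB97M-V/def2-TZVP//B3LYP-D3(BJ)/def2-SVP in the gas phase. The blind forecast of -32.0 kcal/mol for the reaction energy in electronic energy between the separate, relaxed molecules of the two sides at ωB97M-V/def2-TZVP//B3LYP-D3(BJ)/def2-SVP in the gas phase turned out 19.7 kcal/mol too high.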